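Exam question: in the step `C1C[CH:2]([B:4]2OCCO2)C1.C[C:3](=[O:8])[OH:1]>>C1C[CH2:2]C1.C[C:3]([O:8][B:4]1OCCO1)=[O:1]`, which bonds change, how high is the barrier and what does the transition state look like?

Answer: Seeing the structures, the forecaster reasoned that boron would be the Lewis acidic centre and that the carbonyl oxygen of the acid would coordinate to it. It reasoned that the two oxygens of the boron ring would leave boron only moderately acidic. The forecaster argued that this coordination would activate the carbon-boron bond and would push electron density onto C2. The forecaster judged that a saturated ring carbon would be a poor proton acceptor. It expected the acid to be a weak proton donor, with no further molecule to assist the transfer. The forecaster inferred its barrier from these points. For the geometry, the forecaster expected B4-O8 to stand close to a normal dative length at the transition state, and it expected B4-C2 to be strongly stretched. The forecaster reasoned that C2-H1 would have to form at a poorly basic carbon, and that B4-C2 would be largely broken by then. It concluded that the transition state would be late.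

Now the calculation, beginning with what the drawing gives. As drawn, from left to right, this step is a protonolysis of a carbon-boron bond by a carboxylic acid through a six-membered ring. Partner A is `C1C[CH:2]([B:4]2OCCO2)C1`, which bears C2 and B4, and partner B is `C[C:3](=[O:8])[OH:1]`, which bears O1, C3, H1 and O8. C2 belongs to a four-membered ring of carbon atoms, and B4 belongs to a five-membered ring that also holds two oxygens. B4-O8 and C2-H1 form, while B4-C2 and H1-O1 break. In the drawing, O1-C3 rises to a double bond and C3-O8 drops to a single bond.

On the boron side, the path runs through B4-C2 at 1.56 Å at the reactant end of the path and B4-C2 at 1.81 Å at the transition state. The forecast of 2.05 Å for B4-C2 is 0.24 Å longer than the calculated value. The new bond on boron comes next, with B4-O8 at 1.38 Å at the product end of the path and B4-O8 at 1.55 Å at the transition state. The forecast of 1.58 Å for B4-O8 is 0.03 Å longer than the calculated value and counts as a hit. For the proton, the departing bond shows H1-O1 at 0.99 Å at the reactant end of the path and H1-O1 at 1.28 Å at the transition state. The arriving bond shows C2-H1 at 1.35 Å and C2-H1 at 1.10 Å at the product end of the path. The saddle point carries a single imaginary frequency of 1186i cm-1. Within this mode, of the stretching of the four forming and breaking bonds in the imaginary mode, H1-O1 makes up 53%, and of the stretching of the four forming and breaking bonds in the imaginary mode, C2-H1 makes up 46%. Along the path H1-O1 and C2-H1 change together.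

How far has each bond come at the saddle point? Bond orders are Wiberg bond orders in the IAO basis and charges are IAO charges, at B3LYP-D3(BJ)/def2-SVP. Around boron, the optimised structure has a bond order of 0.69 for B4-O8 at the transition state and a bond order of 0.59 for B4-C2. Around the proton, it has a bond order of 0.35 for C2-H1 and a bond order of 0.38 for H1-O1. Around C3, it has a bond order of 1.48 for O1-C3 and a bond order of 1.33 for C3-O8. Measured as progress, B4-O8 stands at 67% of its change in bond order, and B4-C2 stands at 40% of its change in bond order. For the proton, H1-O1 stands at 49% of its change in bond order, and C2-H1 stands at 37% of its change in bond order. On average the four forming and breaking bonds stand at 48% of their change in bond order. The blind forecast that the transition state would be late does not hold: the saddle point is central. Along the path the bonds change in one stage. Between the two molecules, partner B has given up 0.15 e of charge at the transition state, and partner A has taken up 0.15 e of charge at the transition state.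

The energies remain. The level is ωB97X-D/def2-TZVP//B3LYP-D3(BJ)/def2-SVP in the gas phase and the energies are given in electronic energy, unless something else is named; a barrier is counted from the separated molecules. The step as a whole comes to a -17.5 kcal/mol reaction energy in electronic energy between the separate, relaxed molecules of the two sides at ωB97X-D/def2-TZVP//B3LYP-D3(BJ)/def2-SVP in the gas phase. The cost of reaching the saddle point can be split into what each partner pays to distort and what the two regain from their interaction. The 46.6 kcal/mol of electronic energy to distort partner A, the 36.4 kcal/mol of electronic energy to distort partner B and the electronic interaction energy of -63.3 kcal/mol between them add up to the barrier of 19.7 kcal/mol in electronic energy above the separated molecules at B3LYP-D3(BJ)/def2-SVP in the gas phase. For the height of the climb, the calculation arrives at a barrier in electronic energy above the separated molecules at ωB97X-D/def2-TZVP//B3LYP-D3(BJ)/def2-SVP in the gas phase that comes to 26.9 kcal/mol. The blind forecast of 33.0 kcal/mol for the barrier in electronic energy above the separated molecules at ωB97X-D/def2-TZVP//B3LYP-D3(BJ)/def2-SVP in the gas phase lies 6.1 kcal/mol over the calculated value.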